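Bonds to make and break, read straight off the drawing `COC(=O)Oc1cccc([C:2]#[N+:3][S-:6])c1.C[CH:4]=[CH2:5]>>COC(=O)Oc1cccc([C:2]2=[N:3][S:6][CH2:5][C@H:4]2C)c1`: C2-C4 forms, S6-C5 forms, and none breaks outright. C4-C5 drops to a single bond. C2-N3 is drawn triple on the left and double on the right.

Now the atoms. On the left, C2 carries the benzene ring, N3 bears the formal plus charge and S6 the formal minus charge. In the alkene, C4 carries the methyl group and C5 is the methylene end. The product as drawn has a five-membered ring of C2, N3, S6, C5 and C4, with the methyl group on C4. The methoxycarbonyloxy group on the benzene ring is drawn alike on both sides.

The step drawn here, read from left to right, is a 1,3-dipolar cycloaddition of a nitrile sulfide to an alkene.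

I commit to one set of structures. The saddle point and the minima on both sides were optimised at B3LYP-D3(BJ)/def2-SVP, and every other level is a single point on those geometries. How high is the barrier at that level? What does it come to at the other two? And what is the reaction energy at all three?

What follows is electronic energy at B3LYP-D3(BJ)/def2-SVP in the gas phase wherever nothing else is named, with each barrier counted from the separated molecules.

I start at the geometry's own level, and the calculation has a 5.2 kcal/mol barrier in electronic energy above the separated molecules at B3LYP-D3(BJ)/def2-SVP in the gas phase. Next I take the level of the same name minus its dispersion term, which gives a 14.5 kcal/mol barrier in electronic energy above the separated molecules at B3LYP/def2-SVP//B3LYP-D3(BJ)/def2-SVP in the gas phase. Then another functional and another basis set: here stands a 6.5 kcal/mol barrier in electronic energy above the separated molecules at PBE0-D3(BJ)/def2-TZVP//B3LYP-D3(BJ)/def2-SVP in the gas phase.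

Now the other end of the path. In the same order of levels, I begin with a reaction energy in electronic energy between the separate, relaxed molecules of the two sides at B3LYP-D3(BJ)/def2-SVP in the gas phase that comes to -45.2 kcal/mol. Beside it I set a reaction energy in electronic energy between the separate, relaxed molecules of the two sides at B3LYP/def2-SVP//B3LYP-D3(BJ)/def2-SVP in the gas phase that comes to -35.9 kcal/mol. The third entry is a reaction energy in electronic energy between the separate, relaxed molecules of the two sides at PBE0-D3(BJ)/def2-TZVP//B3LYP-D3(BJ)/def2-SVP in the gas phase that comes to -52.9 kcal/mol.

Back to the barrier, and now to the shifts against the geometry's own level. What is the dispersion term worth at the saddle point? At B3LYP-D3(BJ)/def2-SVP, in electronic energy, the D3(BJ) dispersion term lowers the barrier, counted from the separated molecules, by 9.3 kcal/mol. And the level with the other functional and basis set? Set against B3LYP-D3(BJ)/def2-SVP, PBE0-D3(BJ)/def2-TZVP//B3LYP-D3(BJ)/def2-SVP raises the barrier, counted from the separated molecules, by 1.3 kcal/mol, both in electronic energy in the gas phase.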